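`CC(C)[C@H]1[O:8][C@H:1]1[CH3:6]`

On the reacting carbon C1 of `CC(C)[C@H]1[O:8][C@H:1]1[CH3:6]` sit one hydrogen, H1, and one methyl group, C6; next to C1 in the ring stand the oxygen O8 and a carbon that bears the isopropyl group and a hydrogen of its own. The molecule is an epoxide: a three-membered ring of O8, C1 and that second carbon, with the isopropyl group and the methyl group on neighbouring ring carbons. Both ring carbons are drawn with a defined configuration. The step as a whole is drawn as `CC(C)[C@H]1[O:8][C@H:1]1[CH3:6]>>CC(C)[C@H]1[O+:8]=[C-:1]1.[CH4:6]`. Its class: steps of two public data sets, computed anew, in which bonds between the same elements form, break and change their order in the same pattern.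

One molecule goes in and two come out. Each of the four bonds that change ends at C1 or joins the two atoms that leave it. The C1-H1 bond breaks and the C1-C6 bond breaks, and a new bond, C6-H1, forms between the hydrogen and the methyl carbon. These atoms leave as methane, `C`. In the same step, O8-C1 rises to a double bond. The isopropyl group and the bonds of the carbon that bears it are drawn alike on both sides. The other product, `CC(C)[C@@H]1[C-:1]=[O+:8]1`, has as its new features the double bond between O8 and C1, a formal positive charge on O8 and a formal negative charge on C1, which now bears neither hydrogen nor methyl group. At the saddle point, three of the four named atoms form a ring, and a bond that changes lies outside it.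

Electronic energies in the gas phase, barriers from the minimum at the reactant end of the path; both levels on geometries from B3LYP-D3(BJ)/def2-SVP. Between M06-2X/def2-TZVP and ωB97M-V/def2-TZVP this step's barrier moves by -0.8 kcal/mol: from 97.1 kcal/mol to 96.3 kcal/mol. Over 223 steps of the class, computed alike, that change has a median of -0.8 kcal/mol; its middle eight tenths run from -2.2 kcal/mol to -0.2 kcal/mol: this step lies inside that span. A next step of this class computed alike: its barrier at M06-2X/def2-TZVP plus the class's median, give or take 1.4 kcal/mol, is what to expect at ωB97M-V/def2-TZVP: it held in eight of ten or more of these steps. On this step itself 97.1 kcal/mol with the median added gives 96.3 kcal/mol, 0.0 kcal/mol from the 96.3 kcal/mol at ωB97M-V/def2-TZVP: within that allowance; taken as it is, the barrier at M06-2X/def2-TZVP misses that at ωB97M-V/def2-TZVP by 0.8 kcal/mol; this step is itself among the 223 steps counted.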